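A: The forecaster could see the two structures and the bonds that change, and it could see no number from the calculation.

B: What stood in front of it?

A: The step as drawn is `N#Cc1cccc(/[C:2]([CH3:6])=[CH:9]/[CH:7]=[O:4])c1>>N#Cc1cccc([C:2](=[CH2:6])/[CH:9]=[CH:7]\[OH:4])c1`.

B: What can be read off that drawing?

A: C2 bears the aryl ring with its cyano group, the methyl carbon C6 and the chain C9, C7, O4. H6 leaves C6 and lands on O4, so H6-C6 breaks and H6-O4 forms. C6-C2 and C9-C7 rise to double bonds. C2-C9 and C7-O4 drop to single bonds.

B: How is that step classed?

A: As drawn, from left to right, this step is a [1,5] sigmatropic shift of hydrogen from a methyl group, cis to the carbonyl group, to the oxygen of an enone or enal, giving a dienol.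

B: What barrier did the forecaster reason toward?

A: The forecaster reasoned from the all-carbon version of this shift. It judged that an oxygen terminus and an uphill step would leave the barrier in that same range.

B: And the shape of the saddle point?

A: The forecaster expected the dienol to lie above the carbonyl reactant, since enols should be less stable than their carbonyl forms. It reasoned that the transition state should therefore be late. It expected H6 closer to O4 than to C6, with H6-C6 stretched and H6-O4 partly formed.

B: Then to the calculation. How high is the climb?

A: Unless something else is named, barriers are counted from the minimum at the reactant end of the path and given in free energy (low modes after Grimme, 1 M), in the gas phase, at B3LYP-D3(BJ)/def2-TZVP//B3LYP-D3(BJ)/def2-SVP. The calculation gives a 25.1 kcal/mol barrier at B3LYP-D3(BJ)/def2-TZVP//B3LYP-D3(BJ)/def2-SVP in the gas phase, in free energy (low modes after Grimme, 1 M), above the minimum at the reactant end of the path. The blind forecast of 33.0 kcal/mol for the barrier in free energy (low modes after Grimme, 1 M) above the minimum at the reactant end of the path at B3LYP-D3(BJ)/def2-TZVP//B3LYP-D3(BJ)/def2-SVP in the gas phase came out 7.9 kcal/mol too high.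

B: And the two ends of the step against each other?

A: The step as a whole comes to a 9.4 kcal/mol reaction energy at B3LYP-D3(BJ)/def2-TZVP//B3LYP-D3(BJ)/def2-SVP in the gas phase, in free energy (low modes after Grimme, 1 M), between the minima at the two ends of the path.

B: What kind of point is the top of the climb?

A: It is a saddle point with a single imaginary frequency of 1776i cm-1, and the path has a single stage.

B: Take the breaking bond next. Where does H6 stand relative to C6?

A: The optimised structures have an H6-C6 distance of 1.09 Å at the reactant end of the path and an H6-C6 distance of 1.40 Å at the transition state. The forecast of 1.38 Å for H6-C6 came out 0.02 Å too short, which counts as a hit.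

B: And on the oxygen side?

A: Here the geometry has an H6-O4 distance of 0.97 Å at the product end of the path and an H6-O4 distance of 1.25 Å at the transition state. The forecast of 1.28 Å for H6-O4 came out 0.03 Å too long, which counts as a hit.

B: How does the charge sit on the atoms around the hydrogen?

A: The charges are IAO charges and the bond orders are of Wiberg's kind, in the IAO basis, at B3LYP-D3(BJ)/def2-SVP. The migrating hydrogen shows 0.17 e on H6 at the reactant end of the path and 0.27 e on H6 at the transition state. The carbon it leaves shows -0.41 e on C6 at the reactant end of the path and -0.46 e on C6 at the transition state. The oxygen it reaches shows -0.39 e on O4 at the reactant end of the path and -0.41 e on O4 at the transition state.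

B: And the bonds of the chain at the saddle point?

A: Along the frame stand C6-C2 with a bond order of 1.35 and C9-C7 with a bond order of 1.40. Beside them stand C2-C9 with a bond order of 1.34 and C7-O4 with a bond order of 1.44.

B: Now the two bonds to hydrogen. How far has each come?

A: The saddle point shows H6-C6 with a bond order of 0.43 and H6-O4 with a bond order of 0.42. H6-C6 stands at 55% of its change in bond order, and H6-O4 stands at 50% of its change in bond order. H6-C6 and H6-O4 are about equally far along at the transition state. On average the two forming and breaking bonds stand at 53% of their change in bond order at the transition state. The blind forecast that the transition state would be late does not hold: the saddle point is central.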